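`CC(C)(C)OC(=O)[C:1](/[CH:8]=[CH:6]\[CH:3]=[CH2:4])=[O:9]`

Read as drawn, the reactant places its reacting atoms at the two ends of one unsaturated chain. O9 is the ketone oxygen on C1, and C1 also bears the tert-butyl ester group. C4 is a methylene end bonded to C3. The double bond between C6 and C8 is drawn with C1 and C3 on the same side of it. The step under discussion is `CC(C)(C)OC(=O)[C:1](/[CH:8]=[CH:6]\[CH:3]=[CH2:4])=[O:9]>>CC(C)(C)OC(=O)[C:1]1=[CH:8][CH:6]=[CH:3][CH2:4][O:9]1`. As drawn, from left to right, this step is a 6 pi electrocyclic ring closure.

One bond forms, C4-O9. Along the chain, C8-C1 rises to a double bond, and C3-C6 rises to a double bond; C4-C3 drops to a single bond, C6-C8 drops to a single bond, and C1-O9 drops to a single bond. The drawn product holds a six-membered ring with one oxygen atom in it, and the ester group stays on the ring carbon next to that oxygen.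

The forecaster expected the ester group to ease the shift of the bonds by lowering the empty orbital of the pi system. That effect should keep the barrier down. The forecaster judged the new carbon-oxygen bond and a lost carbon-carbon double bond to be roughly balanced (a mistaken tally, as the pi bond lost overall is that of the ketone), and it reasoned that the transition state should sit near the middle of the path. The forecaster pictured one concerted shift of electrons through a single saddle with no intermediate, and it concluded that the path would run in one stage.

Two conventions apply along the path. Barriers are counted from the minimum at the reactant end of the path; unless something else is named they are given in electronic energy, in the gas phase, at B3LYP-D3(BJ)/def2-SVP. Throughout, by bond order is meant the Wiberg bond order in the IAO basis.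

The bond to watch is C4-O9. 2% into the stretch of the path in which the bonds change, the electronic energy at B3LYP-D3(BJ)/def2-SVP in the gas phase stands at 10.4 kcal/mol above the minimum at the reactant end of the path; C4-O9 is 2.33 Å long (bond order 0.11).

Where does the transition state lie? The transition state lies at 43% of the stretch of the path in which the bonds change. The blind forecast that the transition state would be central does not hold: judged by how far the bond change has come at the transition state, 37% (under 40% early, over 60% late), the transition state is early; the per cent of the stretch says where it lies on the way, which is another measure.

The climb to this saddle point comes out as a 15.4 kcal/mol barrier in electronic energy above the minimum at the reactant end of the path at ωB97M-V/def2-TZVP//B3LYP-D3(BJ)/def2-SVP in the gas phase. Beside it stands a 15.3 kcal/mol barrier in electronic energy above the minimum at the reactant end of the path at B3LYP-D3(BJ)/def2-SVP in the gas phase. The blind forecast of 22.0 kcal/mol for the barrier in electronic energy above the minimum at the reactant end of the path at B3LYP-D3(BJ)/def2-SVP in the gas phase lies 6.7 kcal/mol over the calculated value.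

As to the form of the path, the blind forecast that the path would run in one stage holds: the path runs in one stage.

The bond to read again is C4-O9. 76% into the stretch of the path in which the bonds change, the electronic energy at B3LYP-D3(BJ)/def2-SVP in the gas phase stands at 7.6 kcal/mol above the minimum at the reactant end of the path; C4-O9 is 1.69 Å long (bond order 0.75). The point at 76% of that stretch is not the path's end: its energy stands 14.8 kcal/mol above the minimum at the product end of the path. The calculation gives a reaction energy of -7.2 kcal/mol in electronic energy between the minima at the two ends of the path at B3LYP-D3(BJ)/def2-SVP in the gas phase. At this level and between these minima, the step is more downhill than the rough balance that the forecaster expected.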